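`C[C:8](=[O:4])[C:7](=O)[NH:5]O.C[OH:3]`

Nothing is taken on trust here: the drawings say what is bonded to what, and each further question waits for a computed number. In step 1 C8-N5 and O4-H3 and C7-O3 form and O3-H3 and N5-C7 break. What does that leave behind? To answer, both reactants have to be read with their labels.

One reactant is `CC(=O)C(=O)NO`, with labels `C[C:8](=[O:4])[C:7](=O)[NH:5]O`. C8 is a ketone carbon. It carries a methyl group, a double bond to O4 and a single bond to C7. C7 is the carbonyl carbon next door, and it is bonded to N5. N5 carries one hydrogen and a hydroxyl group. The second reactant is methanol, `CO`, with labels `C[OH:3]`. Its oxygen O3 stands between a methyl group and H3.

The product of this step is `COC(=O)C(C)(O)NO`, with labels `C[O:3][C:7](=O)[C:8](C)([OH:4])[NH:5]O`. What can be read off it? C7 now carries the methoxy oxygen O3 where the reactant had N5, and it has become the carbonyl carbon of a methyl ester. N5, with its hydrogen and its hydroxyl group, stands on C8. O4 carries the former H3 and is a hydroxyl oxygen, joined to C8 by a single bond where the reactant had a double bond. C8 has four single bonds: to its methyl group, to O4, to N5 and to C7. The bond between C7 and C8 is drawn single on both sides. Two molecules have become one.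

Three bonds form and two break, and a drawing is silent on how these five stand at the saddle point. At the saddle point the reacting atoms C8, O4, H3, O3, C7 and N5 form a ring of six atoms. Methanol brings O3 and H3 to that ring, and the other four atoms belong to the other reactant. What are the distances around it? The optimised structure has C8-N5 at 2.07 Å and O4-H3 at 1.66 Å and C7-O3 at 1.66 Å and O3-H3 at 1.01 Å and N5-C7 at 2.04 Å at the saddle point of step 1. A distance is one measure, and the amount of bonding is another. For that second measure: the charges are IAO charges and the bond orders are of Wiberg's kind, in the IAO basis, at B3LYP-D3(BJ)/def2-SVP on the data set's geometries. How much of each new bond is there? The three forming bonds appear as C8-N5 with a bond order of 0.39 at the saddle point of step 1, O4-H3 with a bond order of 0.16 and C7-O3 with a bond order of 0.55. What is left of the two breaking bonds? The calculation finds O3-H3 with a bond order of 0.69 and N5-C7 with a bond order of 0.29. And the bond from C8 to its oxygen? It comes out as C8-O4 with a bond order of 1.44.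

The labels are about to be used in a second entry of the data set. What is a label worth there? Which of several like atoms carries a label into the next step is our convention, no finding; otherwise an atom keeps its label throughout.

In step 2 N5-C7 and C8-O3 form and C7-O3 and C8-N5 break. The reactant of the second step is the methyl ester just drawn, and its product is `COC(C)(O)C(=O)NO`, with labels `C[O:3][C:8](C)([OH:4])[C:7](=O)[NH:5]O`. What has changed between these two drawings? N5 stands on C7, which is now the carbonyl carbon of an amide with a hydroxyl group on its nitrogen. O3, with its methyl group, stands on C8. C8 keeps its methyl group and its hydroxyl group, and its four single bonds reach two oxygen atoms, a methyl carbon and C7. The methoxy group and the nitrogen group have changed places across the bond between C7 and C8. All four reacting atoms are carbon, oxygen or nitrogen.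

At the saddle point of this step the reacting atoms C7, O3, C8 and N5 form a ring of four atoms. How long are its four sides? The computed geometry shows N5-C7 at 1.50 Å and C8-O3 at 2.24 Å and C7-O3 at 1.52 Å and C8-N5 at 2.37 Å at the saddle point of step 2. How much bonding does each side carry? The two bonds to C7 appear as N5-C7 with a bond order of 0.86 and C7-O3 with a bond order of 0.73. The two bonds to C8 come out as C8-O3 with a bond order of 0.13 and C8-N5 with a bond order of 0.11.

What, then, differs between the two ends of this chain of steps? From the first structure to the last, by the labels: O4-H3 and C8-O3 are there at the end and were not at the start; O3-H3 was there at the start and is not at the end; C8-N5 and C7-O3 form and break again on the way; N5-C7 breaks and forms again on the way.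

Now the energies, and the terms on which they are stated. A barrier counts from the side before its step, each molecule optimised on its own, and stands, like every energy here, at B3LYP-D3/TZVP in the gas phase; all are electronic energies, without zero-point or thermal corrections. From the RGD1 data set come the energies, at B3LYP-D3/TZVP; from us the bond orders and charges, at B3LYP-D3(BJ)/def2-SVP on its geometries; the set tied each saddle point to its reaction by a trained classifier and reports no path followed from any of them at a DFT level. The data set computed each step by itself, as a separate entry. Laying them end to end is our doing: one entry's product is the next entry's reactant, and its energies in the two entries agree within 0.05 kcal/mol. Nothing in the numbers says that a molecule would take this road. Step by step, in kcal/mol from the starting molecules, a minus sign for below: barrier 48.3, saddle point 48.3, product -12.4; barrier 66.0, saddle point 53.6, product -9.2. On the methyl ester between the two steps: from the product of step 1 it is 60.7 kcal/mol back over step 1's saddle point and 66.0 kcal/mol on over step 2's: the way back is the lower one. On the top of the chain: the highest point of this chain is the saddle point of step 2, 53.6 kcal/mol above the starting molecules. On how that height is made up: step 2's barrier, 66.0 kcal/mol, is counted from the product of step 1, which lies 12.4 kcal/mol below the starting molecules: so the saddle point of step 2 lies 53.6 kcal/mol above the starting molecules. On the two barriers: judged by electronic energy, step 2 is the slowest step of this chain: its barrier, 66.0 kcal/mol, is the largest, and it is also the largest rise to any later saddle point. On the closing structure: this chain ends 9.2 kcal/mol below the starting molecules.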